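`CCC(=O)C[c:3]1[n:1][n:2][n:7](C)[n:6]1>>CCC(=O)C[C:3]#[N+:6][N-:7]C.[N:1]#[N:2]`

`C[n:7]1[n:2][n:1][c:3](CC2OCCO2)[n:6]1>>C[N-:7][N+:6]#[C:3]CC1OCCO1.[N:2]#[N:1]`

The two reactions drawn here belong to one class: read from left to right, each is a loss of dinitrogen from a 2-substituted tetrazole to a nitrile imine.

The single change between the two structures is one group: the propanoyl member carries a propanoyl group at the place where the 1,3-dioxolan-2-yl member carries a 1,3-dioxolan-2-yl group. Each reactant is a tetrazole, a five-membered ring of one carbon and four nitrogens, bonded in the order C3, N1, N2, N7, N6 and back to C3. A methyl group stands on N7, and a methylene group stands on C3. The methylene carbon is a neighbour of C3, and the changed group is bonded to it: the group stands not on a reacting atom but on a neighbour of one. The propanoyl group is attached through its carbonyl carbon, the 1,3-dioxolan-2-yl group through the ring carbon between its two oxygens. In both reactions, C3-N1 and N7-N2 break, and no new bond forms. N1 and N2 depart as dinitrogen, drawn with a triple bond N2-N1. C3, N6 and N7 stay joined as a chain, with C3-N6 drawn as a triple bond, a positive charge on N6 and a negative charge on N7. This chain is the nitrile imine, the second product.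

A gap is called only where it is larger than 1.0 kcal/mol; each structure is the one optimised at B3LYP-D3(BJ)/def2-SVP, whatever the level of its energy; the barriers are told in electronic energy, in the gas phase; a barrier means, for both members, the height above the reactant at its lowest located minimum. For the propanoyl member the barrier at B3LYP/def2-SVP is 44.7 kcal/mol, for the 1,3-dioxolan-2-yl member it is 44.2 kcal/mol, a gap of 0.5 kcal/mol: too close to call. At B3LYP-D3(BJ)/def2-SVP the calculation gives 44.2 kcal/mol for the propanoyl member and 42.7 kcal/mol for the 1,3-dioxolan-2-yl member: the 1,3-dioxolan-2-yl member has the lower one, by 1.5 kcal/mol. Between B3LYP/def2-SVP and B3LYP-D3(BJ)/def2-SVP the two barriers move by -0.5 kcal/mol (the propanoyl member) and -1.5 kcal/mol (the 1,3-dioxolan-2-yl member); the 1,3-dioxolan-2-yl member's barrier less the propanoyl member's makes a gap of -0.5 kcal/mol before the change and of -1.5 kcal/mol after, a move of 1.0 kcal/mol. Over 46 counted pairs, made of 46 reactions of this class, a gap moves by 0.2 kcal/mol in the median where a barrier moves by 0.3 kcal/mol (sizes alone), and by 0.4 kcal/mol or less in eight pairs of ten; the order that is called at B3LYP/def2-SVP, in 25 pairs, stands at B3LYP-D3(BJ)/def2-SVP in 23, is turned round in none and is too close to call in 2; this pair is one of those counted. When a further pair of the class is taken up, the gap at B3LYP-D3(BJ)/def2-SVP is estimated as the gap at B3LYP/def2-SVP, plus or minus 0.4 kcal/mol in eight cases of ten; a single barrier moves further, though by less than twice as much: 0.3 kcal/mol in the median against 0.2 kcal/mol; the 0.4 kcal/mol comes from the spread of the gaps' moves and holds nothing of the error of either level. For this pair the gap's move is 1.0 kcal/mol: beyond the 0.4 kcal/mol of eight in ten; and an order that cannot be called at B3LYP/def2-SVP is called at B3LYP-D3(BJ)/def2-SVP: the lower barrier is the 1,3-dioxolan-2-yl member's.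

How often such an estimate holds was counted on some computed cases of the class; for further cases it may hold less often.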